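`FC(F)(F)c1ccc([C@@H:8]2[CH:7]=[CH:6][S:5]2)cc1`

Let's start with what is on the board. The reactant has a four-membered ring of S5, C6, C7 and C8, with a double bond between C6 and C7. C8 carries one hydrogen and an aryl ring with a trifluoromethyl group at the para position. C6 and C7 each carry one hydrogen, and S5 is bonded to C6 and C8. Here is the step as we draw it: `FC(F)(F)c1ccc([C@@H:8]2[CH:7]=[CH:6][S:5]2)cc1>>FC(F)(F)c1ccc(/[CH:8]=[CH:7]/[CH:6]=[S:5])cc1`.

As drawn, from left to right, this step is a four-electron ring opening of a 2H-thiete.

Reading across the arrow, S5-C8 breaks. C7-C8 rises to a double bond, S5-C6 rises to a double bond, and C6-C7 drops to a single bond. The product is an open chain with the aryl ring on C8 and with S5 at the far end.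

The saddle point and the minima on both sides are optimised at B3LYP-D3(BJ)/def2-SVP, and each of the three remaining levels is a single point on those geometries. So we have some questions to put. How high is this saddle point at each level? How far does the number differ from level to level? And what does each level say about the two ends of the path? Unless something else is named, barriers are counted from the reactant at its lowest located minimum and given in electronic energy, in the gas phase, at B3LYP-D3(BJ)/def2-SVP.

We take one functional in two basis sets, then a second functional. Going from B3LYP-D3(BJ)/def2-SVP to M06-2X/6-31G(d)//B3LYP-D3(BJ)/def2-SVP, in electronic energy in the gas phase, raises the barrier, counted from the reactant at its lowest located minimum, by 6.0 kcal/mol. With the same functional in its second basis set, going from B3LYP-D3(BJ)/def2-SVP to M06-2X/def2-TZVP//B3LYP-D3(BJ)/def2-SVP, in electronic energy in the gas phase, raises the barrier, counted from the reactant at its lowest located minimum, by 7.1 kcal/mol. For the last of the three, going from B3LYP-D3(BJ)/def2-SVP to ωB97X-D/6-311+G(d,p)//B3LYP-D3(BJ)/def2-SVP, in electronic energy in the gas phase, raises the barrier, counted from the reactant at its lowest located minimum, by 6.1 kcal/mol.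

Now the barriers themselves, in the same order of levels. For this saddle point, the barrier in electronic energy above the reactant at its lowest located minimum in the gas phase, always with the saddle point and the minima on both sides as optimised at B3LYP-D3(BJ)/def2-SVP, comes to 15.7 kcal/mol at B3LYP-D3(BJ)/def2-SVP, 21.7 kcal/mol at M06-2X/6-31G(d), 22.8 kcal/mol at M06-2X/def2-TZVP and 21.8 kcal/mol at ωB97X-D/6-311+G(d,p).

Now the two ends of the path. The step comes out with a reaction energy of -13.8 kcal/mol at B3LYP-D3(BJ)/def2-SVP in the gas phase, in electronic energy, between the reactant and the product, each at its lowest located minimum. We then have a reaction energy of -9.6 kcal/mol at M06-2X/6-31G(d)//B3LYP-D3(BJ)/def2-SVP in the gas phase, in electronic energy, between the reactant and the product, each at its lowest located minimum. The next value is a reaction energy of -8.2 kcal/mol at M06-2X/def2-TZVP//B3LYP-D3(BJ)/def2-SVP in the gas phase, in electronic energy, between the reactant and the product, each at its lowest located minimum. The last one is a reaction energy of -8.3 kcal/mol at ωB97X-D/6-311+G(d,p)//B3LYP-D3(BJ)/def2-SVP in the gas phase, in electronic energy, between the reactant and the product, each at its lowest located minimum.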